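Start with what sits where in `Brc1ccc(-[c:3]2[n:7][n:1][cH:6][n:2][n:5]2)cc1`. Its six-membered ring holds four nitrogens and two carbons: C3 carries the bromophenyl group, C6 carries a hydrogen, and each of these carbons has a ring nitrogen on both sides. In `[CH:4]#[C:9]C` the triple bond joins C9, which carries the methyl group, to C4, which carries a hydrogen. The step as drawn is `Brc1ccc(-[c:3]2[n:7][n:1][cH:6][n:2][n:5]2)cc1.C[C:9]#[CH:4]>>C[C:9]1=[CH:4][C@@H:6]2[N:1]=[N:7][C@@:3]1(c1ccc(Br)cc1)[N:5]=[N:2]2`. C3-C9 forms and C6-C4 forms, so the ring is bridged across C3 and C6. N5-N2 and N7-N1 each rise to a double bond. The step drawn here, read from left to right, is a Diels-Alder reaction of an azine with an alkyne.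

The forecaster reasoned that the four ring nitrogens would pull electron density away from C3 and C6. It reasoned that this pull would suit the alkyne, and that the methyl on C9 and the bromophenyl group on C3 would each help slightly. The forecaster thought that making a bridged cage from the ring would cost energy. The barrier was expected to be a balance of that help and that cost. For the overall energy, the forecaster reasoned that two new sigma bonds should outweigh the lost alkyne pi bond and the weak stabilisation of the starting ring. The forecaster expected the adduct to lie below the reactants.

The setting, unless another is named: electronic energy, ωB97M-V/def2-TZVP//B3LYP-D3(BJ)/def2-SVP, the gas phase, with a barrier measured from the separated molecules. The climb from the two molecules to the saddle point comes out as a barrier of 17.6 kcal/mol above the separated molecules, in electronic energy at ωB97M-V/def2-TZVP//B3LYP-D3(BJ)/def2-SVP in the gas phase. The blind forecast of 21.0 kcal/mol for the barrier in electronic energy above the separated molecules at ωB97M-V/def2-TZVP//B3LYP-D3(BJ)/def2-SVP in the gas phase was 3.4 kcal/mol too high.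

Now the same saddle point in other kinds of energy. The zero-point correction gives a barrier of 18.7 kcal/mol above the separated molecules, in electronic energy with zero-point energy at ωB97M-V/def2-TZVP//B3LYP-D3(BJ)/def2-SVP in the gas phase. The enthalpy of activation is the heat content of the saddle point minus that of the separated molecules, with thermal motion counted in. For this step the calculation has a barrier of 17.9 kcal/mol above the separated molecules, in enthalpy at ωB97M-V/def2-TZVP//B3LYP-D3(BJ)/def2-SVP in the gas phase. Free energy comes in at a barrier of 30.5 kcal/mol above the separated molecules, in free energy (harmonic, 1 atm) at ωB97M-V/def2-TZVP//B3LYP-D3(BJ)/def2-SVP in the gas phase. Grimme's handling of the low modes gives a barrier of 30.7 kcal/mol above the separated molecules, in free energy (low modes after Grimme, 1 atm) at ωB97M-V/def2-TZVP//B3LYP-D3(BJ)/def2-SVP in the gas phase. Moving to the other standard state gives a barrier of 28.6 kcal/mol above the separated molecules, in free energy (harmonic, 1 M) at ωB97M-V/def2-TZVP//B3LYP-D3(BJ)/def2-SVP in the gas phase. With both of these choices the figure is a barrier of 28.8 kcal/mol above the separated molecules, in free energy (low modes after Grimme, 1 M) at ωB97M-V/def2-TZVP//B3LYP-D3(BJ)/def2-SVP in the gas phase.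

Next, the same structures at other levels. With the saddle point and the minima on both sides kept as optimised at B3LYP-D3(BJ)/def2-SVP, the barrier in electronic energy above the separated molecules in the gas phase comes to 13.1 kcal/mol at B3LYP-D3(BJ)/def2-SVP, 17.7 kcal/mol at M06-2X/def2-TZVP, 10.0 kcal/mol at PBE0-D3(BJ)/def2-SVP and 17.6 kcal/mol at ωB97M-V/def2-TZVP. Going from B3LYP-D3(BJ)/def2-SVP to M06-2X/def2-TZVP//B3LYP-D3(BJ)/def2-SVP, in electronic energy in the gas phase, raises the barrier, counted from the separated molecules, by 4.6 kcal/mol. In the other direction, going from B3LYP-D3(BJ)/def2-SVP to PBE0-D3(BJ)/def2-SVP//B3LYP-D3(BJ)/def2-SVP, in electronic energy in the gas phase, lowers the barrier, counted from the separated molecules, by 3.1 kcal/mol.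

Solvent models come last. Going from the gas phase to a conductor-like polarizable continuum model of acetonitrile at B3LYP-D3(BJ)/def2-SVP, in electronic energy, moves the barrier, counted from the separated molecules, by 0.3 kcal/mol: the two values count as about the same, while going from the gas phase to the SMD (solvation model based on density) continuum model of acetonitrile at B3LYP-D3(BJ)/def2-SVP, in electronic energy, raises the barrier, counted from the separated molecules, by 1.7 kcal/mol. Toluene comes next. Going from the gas phase to a conductor-like polarizable continuum model of toluene at B3LYP-D3(BJ)/def2-SVP, in electronic energy, moves the barrier, counted from the separated molecules, by 0.0 kcal/mol: the two values count as about the same, while going from the gas phase to the SMD (solvation model based on density) continuum model of toluene at B3LYP-D3(BJ)/def2-SVP, in electronic energy, raises the barrier, counted from the separated molecules, by 2.9 kcal/mol.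

The path closes with a reaction energy of -31.4 kcal/mol between the minima at the two ends of the path, in electronic energy at ωB97M-V/def2-TZVP//B3LYP-D3(BJ)/def2-SVP in the gas phase. The geometry's own level gives a reaction energy of -28.4 kcal/mol between the minima at the two ends of the path, in electronic energy at B3LYP-D3(BJ)/def2-SVP in the gas phase. The relaxed molecules show a reaction energy of -36.7 kcal/mol between the separate, relaxed molecules of the two sides, in electronic energy at ωB97M-V/def2-TZVP//B3LYP-D3(BJ)/def2-SVP in the gas phase. The blind forecast of -30.0 kcal/mol for the reaction energy in electronic energy between the separate, relaxed molecules of the two sides at ωB97M-V/def2-TZVP//B3LYP-D3(BJ)/def2-SVP in the gas phase was 6.7 kcal/mol too high.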